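The bonds to make and to break, atom label by atom label, can be read from the reaction as drawn: `C/[N+:2]([CH2-:6])=[CH:1]/C#N.C[CH:5]=[CH2:7]>>C[N:2]1[CH2:6][C@H:5](C)[CH2:7][C@@H:1]1C#N`. As drawn, from left to right, this step is a 1,3-dipolar cycloaddition of an azomethine ylide to an alkene. Two new carbon-carbon bonds are needed: C1-C7 forms and C6-C5 forms. No bond is lost outright. C7-C5 drops to a single bond, and the ylide's carbon-nitrogen double bond becomes a single bond as well. On the left, `[CH2-:6]/[N+:2](C)=[CH:1]\C#N` is the ylide: N2 carries the formal positive charge, C6 is a methylene end with the formal negative charge, and C1 carries the cyano group and one hydrogen. The other partner, `[CH2:7]=[CH:5]C`, is propene, with the methyl group on C5 and C7 as its unsubstituted methylene end. On the right stands one neutral molecule, `C[C@@H:5]1[CH2:7][C@H:1](C#N)[N:2](C)[CH2:6]1`, a saturated five-membered ring with one nitrogen in it. C1 and C5 are both stereocentres in the product as drawn. Both reaction energies are differences between the separate, relaxed molecules of the two sides, product side less reactant side; the class is one in which two molecules become one; the geometries, the harmonic frequencies and the energies all come from one level, B3LYP-D3(BJ)/def2-SVP in the gas phase. This step's reaction energy: -56.5 kcal/mol in electronic energy, -50.9 kcal/mol with zero-point energy; the correction is +5.6 kcal/mol. Zero-point energy is what vibrations hold even at absolute zero; one molecule made from two has more vibrations than the two had together. Whatever the class, over 22,029 computed steps in which two molecules become one, the largest with 28 non-hydrogen atoms, around a median of +4.5 kcal/mol, four in five of the corrections lie from +3.4 kcal/mol to +5.6 kcal/mol; for a step whose class is not counted, that gives: electronic reaction energy plus 4.5 kcal/mol, margin 1.1 kcal/mol. That count is mostly of cycloadditions, though, and a whole class of any kind can lie outside its margin. Among 449 counted steps of this class the median correction is +5.2 kcal/mol; +4.6 kcal/mol to +6.3 kcal/mol holds four in five; this step lies inside that range. With the class known, add 5.2 kcal/mol to a further step's electronic reaction energy to get the one with zero-point energy, with a margin of 1.1 kcal/mol, that range's farthest reach from its median; such a margin covers the correction alone and says nothing of how accurate either reaction energy is. On this step, by the count of molecules alone, -56.5 kcal/mol plus 4.5 kcal/mol gives -52.0 kcal/mol, 1.1 kcal/mol from the computed -50.9 kcal/mol: inside the count's margin of 1.1 kcal/mol. By the class's rule the estimate is -56.5 kcal/mol plus 5.2 kcal/mol, or -51.3 kcal/mol: a gap of 0.4 kcal/mol to the computed -50.9 kcal/mol, inside that rule's margin of 1.1 kcal/mol; of the two the class's rule lands nearer.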